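`Br[C:8]([CH:6]=[CH2:1])=[CH2:5].O=C1OC[CH:2]=[CH:9]1`

Look at the ring of six reacting atoms at the saddle point: C1, C6, C8, C5, C2 and C9. You get it by setting the diene `Br[C:8]([CH:6]=[CH2:1])=[CH2:5]` beside the ring alkene `O=C1OC[CH:2]=[CH:9]1`. Which atoms belong to which partner? C1, C6, C8 and C5 come from the open chain, with the bromine on C8; C2 and C9 are the two alkene carbons of the five-membered lactone.

Now read the product, `O=C1OC[C@@H:2]2[CH2:5][C:8](Br)=[CH:6][CH2:1][C@H:9]12`. C1-C9 is a new bond, and C5-C2 is a new bond as well. C1-C6 drops to a single bond, C8-C5 drops to a single bond, and C9-C2 drops to a single bond. C6-C8 rises to a double bond. The approach at the saddle point is the exo one.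

Where do the geometries come from? The saddle point and the minima on both sides were optimised at B3LYP-D3(BJ)/def2-SVP in the gas phase, and each further level is a single point on those structures. That leaves you with two questions. How high is the barrier at each level? And how does each further level differ from the geometry's own?

You need a convention before you hear an energy: unless something else is named, an energy here is an electronic energy at B3LYP-D3(BJ)/def2-SVP in the gas phase, and a barrier is counted from the separated molecules.

Take the barriers, one level after another: with the saddle point and the minima on both sides kept as optimised at B3LYP-D3(BJ)/def2-SVP, the barrier in electronic energy above the separated molecules in the gas phase comes to 13.7 kcal/mol at B3LYP-D3(BJ)/def2-SVP, 22.1 kcal/mol at B3LYP/6-31G(d) and 16.0 kcal/mol at M06-2X/6-31G(d).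

The reaction energies come next, in the same order of levels. At the geometry's own level the calculation finds a reaction energy of -45.3 kcal/mol in electronic energy between the separate, relaxed molecules of the two sides at B3LYP-D3(BJ)/def2-SVP in the gas phase. The next level has a reaction energy of -37.0 kcal/mol in electronic energy between the separate, relaxed molecules of the two sides at B3LYP/6-31G(d)//B3LYP-D3(BJ)/def2-SVP in the gas phase. The third yields a reaction energy of -49.9 kcal/mol in electronic energy between the separate, relaxed molecules of the two sides at M06-2X/6-31G(d)//B3LYP-D3(BJ)/def2-SVP in the gas phase.

What are the shifts in the barrier? For the second level, set against B3LYP-D3(BJ)/def2-SVP, B3LYP/6-31G(d)//B3LYP-D3(BJ)/def2-SVP raises the barrier, counted from the separated molecules, by 8.4 kcal/mol, both in electronic energy in the gas phase. For the third, set against B3LYP-D3(BJ)/def2-SVP, M06-2X/6-31G(d)//B3LYP-D3(BJ)/def2-SVP raises the barrier, counted from the separated molecules, by 2.3 kcal/mol, both in electronic energy in the gas phase.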